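What does the step `COC(=O)[c:5]1nc[cH:2][n:3][n:9]1.FC(F)(F)[C:6]#[CH:8]>>COC(=O)[c:5]1nc[cH:2][c:6](C(F)(F)F)[cH:8]1.[N:3]#[N:9]` make and break, and what stands on each side of it? C5-C8 forms, C2-C6 forms, C5-N9 breaks and N3-C2 breaks. As drawn, from left to right, this step is a Diels-Alder reaction of a triazine or pyridazine with an alkyne in which dinitrogen leaves in the same kinetic step. From the saddle point the path followed at this level leads down to the aromatic ring and dinitrogen and passes the bicyclic adduct's geometry without stopping at a minimum.

The left side holds two molecules. The first is `COC(=O)[c:5]1nc[cH:2][n:3][n:9]1`, a triazine whose six-membered ring holds three carbon atoms and three nitrogen atoms. N3 and N9 are bonded to each other and stand between C2 and C5, and these two carbons lie para to each other in the ring. C5 carries a methyl ester group, and its other ring neighbour is the third nitrogen, which bears no label. C2 carries a hydrogen, and its other ring neighbour is an unlabelled carbon with a hydrogen of its own, bonded in turn to that third nitrogen. The second molecule is `[CH:8]#[C:6]C(F)(F)F`, a three-carbon alkyne. Its terminal carbon C8 carries a hydrogen, and C6 carries the trifluoromethyl group.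

The right side also holds two molecules. The first is `COC(=O)[c:5]1[cH:8][c:6](C(F)(F)F)[cH:2]cn1`, a methyl ester of a pyridine, whose six-membered ring holds five carbon atoms and one nitrogen atom. In this ring C5 is bonded to C8, C8 to C6 and C6 to C2, and the nitrogen is the unlabelled atom of the triazine, para to C6. The ester group stands on C5 and the trifluoromethyl group on C6, with C8 and its hydrogen between them. The second molecule is `[N:3]#[N:9]`, dinitrogen, made up of N3 and N9.

The energies are electronic, in the gas phase; by reaction energy is meant the difference between the separate, relaxed molecules of the two sides; the geometries come from B3LYP-D3(BJ)/def2-SVP and stay the same at both levels. This step's reaction energy is -110.6 kcal/mol at B3LYP-D3(BJ)/def2-SVP and -112.3 kcal/mol at ωB97M-V/def2-TZVP: a shift of -1.7 kcal/mol. For this class (296 counted steps), the shift has its median at -1.8 kcal/mol; -2.9 kcal/mol to -1.0 kcal/mol holds eight of ten; this step is among those counted and lies inside that span. For a further step of this class, take 1.8 kcal/mol off the value at B3LYP-D3(BJ)/def2-SVP, and the result estimates that step's reaction energy at ωB97M-V/def2-TZVP, give or take 1.1 kcal/mol (how far that span reaches from its median); the margin tells how well the one level can stand in for the other in this class, not how accurate either is; the margin, 1.1 kcal/mol, is more than half of the median's 1.8 kcal/mol: the rule tells which way the reaction energy shifts rather than by how much. Worked on this step, -110.6 kcal/mol less 1.8 kcal/mol makes -112.4 kcal/mol; the calculation at ωB97M-V/def2-TZVP has -112.3 kcal/mol, 0.1 kcal/mol away, inside the margin; the rule aside, 1.7 kcal/mol separates the value at B3LYP-D3(BJ)/def2-SVP from the value at ωB97M-V/def2-TZVP.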